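`CC(=O)[C:5]#[N+:3][O-:1].CC(=O)[C:6]#[CH:9]`

Look at the ring of atoms in which the bonds change: O1, N3, C5, C6 and C9, five reacting atoms that close up at the saddle point. Where do they come from? Three of them belong to `CC(=O)[C:5]#[N+:3][O-:1]`, in which C5 carries an acetyl group and the negative formal charge stands on O1, next to a positively charged N3. The other two belong to `CC(=O)[C:6]#[CH:9]`, an alkyne whose C6 carries an acetyl group while C9 carries only a hydrogen. Which bonds are new? C5-C6 forms and O1-C9 forms, and that joins the two molecules into `CC(=O)[c:5]1[n:3][o:1][cH:9][c:6]1C(C)=O`, where the two acetyl groups stand on neighbouring ring carbons. The triple bonds drawn in the two starting molecules are gone in the product drawing.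

How were the structures found? The saddle point and the minima on both sides were optimised at B3LYP-D3(BJ)/def2-SVP in the gas phase, and each of the other levels is a single point on those geometries. A word on bookkeeping before any energy: what follows is electronic energy at B3LYP-D3(BJ)/def2-SVP in the gas phase wherever nothing else is named, with each barrier counted from the separated molecules.

Now you can put the open questions. How high is the barrier at the level of the geometries? What does each other level do to that number? I will take the shifts in turn, and only then the barriers themselves.

Begin with the nearest relative by name: in electronic energy in the gas phase, the change from B3LYP-D3(BJ)/def2-SVP to B3LYP/def2-SVP//B3LYP-D3(BJ)/def2-SVP raises the barrier, counted from the separated molecules, by 6.5 kcal/mol. What about the next hybrid with the same basis set? There, in electronic energy in the gas phase, the change from B3LYP-D3(BJ)/def2-SVP to PBE0-D3(BJ)/def2-SVP//B3LYP-D3(BJ)/def2-SVP moves the barrier, counted from the separated molecules, by 0.4 kcal/mol, which counts as about the same. Then come two levels that share one name and differ in the basis set. For the one, in electronic energy in the gas phase, the change from B3LYP-D3(BJ)/def2-SVP to M06-2X/6-31G(d)//B3LYP-D3(BJ)/def2-SVP raises the barrier, counted from the separated molecules, by 3.2 kcal/mol. For the other, in electronic energy in the gas phase, the change from B3LYP-D3(BJ)/def2-SVP to M06-2X/6-311+G(d,p)//B3LYP-D3(BJ)/def2-SVP raises the barrier, counted from the separated molecules, by 4.8 kcal/mol. One level remains: in electronic energy in the gas phase, the change from B3LYP-D3(BJ)/def2-SVP to ωB97M-V/def2-TZVP//B3LYP-D3(BJ)/def2-SVP raises the barrier, counted from the separated molecules, by 3.9 kcal/mol.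

And the barriers? For this cycloaddition, with the saddle point and the minima on both sides kept as optimised at B3LYP-D3(BJ)/def2-SVP, the barrier in electronic energy above the separated molecules in the gas phase comes to 5.8 kcal/mol at B3LYP-D3(BJ)/def2-SVP, 12.3 kcal/mol at B3LYP/def2-SVP, 10.6 kcal/mol at M06-2X/6-311+G(d,p), 9.0 kcal/mol at M06-2X/6-31G(d), 6.3 kcal/mol at PBE0-D3(BJ)/def2-SVP and 9.7 kcal/mol at ωB97M-V/def2-TZVP.

Does the energy of the whole step also depend on the level you quote? At the level of the geometries the ring closure comes with a -85.7 kcal/mol reaction energy in electronic energy between the separate, relaxed molecules of the two sides at B3LYP-D3(BJ)/def2-SVP in the gas phase. The single point named after it has a -79.2 kcal/mol reaction energy in electronic energy between the separate, relaxed molecules of the two sides at B3LYP/def2-SVP//B3LYP-D3(BJ)/def2-SVP in the gas phase. Next in our order stands a -93.7 kcal/mol reaction energy in electronic energy between the separate, relaxed molecules of the two sides at PBE0-D3(BJ)/def2-SVP//B3LYP-D3(BJ)/def2-SVP in the gas phase. The pair with the shared name brings a -94.4 kcal/mol reaction energy in electronic energy between the separate, relaxed molecules of the two sides at M06-2X/6-31G(d)//B3LYP-D3(BJ)/def2-SVP in the gas phase and a -86.7 kcal/mol reaction energy in electronic energy between the separate, relaxed molecules of the two sides at M06-2X/6-311+G(d,p)//B3LYP-D3(BJ)/def2-SVP in the gas phase. The remaining level assigns the step a -88.8 kcal/mol reaction energy in electronic energy between the separate, relaxed molecules of the two sides at ωB97M-V/def2-TZVP//B3LYP-D3(BJ)/def2-SVP in the gas phase.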